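Put yourself in the seat of somebody who sees only two drawings. The forecaster thought at once of a migration, with the imidoyl carbon expected to shift from carbon to oxygen inside a cramped ring. Here are the drawings, so that you can read the labels yourself: `[H]/N=[C:5](/C)[CH2:2][C:3]1(C)C[O:8]1>>[H]/N=[C:5](/C)[O:8]C[C:3](C)=[CH2:2]`.

What can you read off them? In the reactant C5 carries the imine nitrogen and a methyl group, and it is bonded to the methylene carbon C2. C2 is bonded to C3, which carries a methyl group and belongs to the three-membered ring with O8. In the product C5 sits on O8. Between the two drawings C5-C2 breaks, C3-O8 breaks and C5-O8 forms, while C3-C2 rises to a double bond. The reacting atoms C5, C2, C3 and O8 make a ring of four.

Now the reasoning toward the guesses. The forecaster reasoned that a four-membered arrangement would be demanding, because the migrating carbon should have to keep partial bonding to its old partner and its new partner at once. It thought that the imine nitrogen could take up electron density and that this would ease the transfer somewhat. The forecaster argued that opening the small ring should supply the drive toward the product. The forecaster concluded that the four-centre constraint would nonetheless keep the barrier high. On the look of the saddle point, the forecaster expected a central transition state. It pictured the departing carbon-carbon bond as clearly stretched, and it expected the new carbon-oxygen bond to be somewhat longer than its final length.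

What does the saddle point look like? The calculation gives 1.89 Å for C5-C2 and 2.05 Å for C3-O8 and 1.93 Å for C5-O8 at the transition state. Set the two bonds to oxygen side by side: C5-O8 at the transition state, 1.93 Å, is shorter than C3-O8, 2.05 Å.

Lengths are one measure; how do you count bonding itself? A word on the convention: charges are IAO charges and bond orders are Wiberg bond orders in the IAO basis, at B3LYP-D3(BJ)/def2-SVP on the data set's geometries. By that count the calculation gives a bond order of 0.52 for C5-C2 at the transition state and a bond order of 0.39 for C5-O8. For the ring bond to oxygen and the bond between C2 and C3 it gives a bond order of 0.28 for C3-O8 and a bond order of 1.33 for C3-C2. On how much of its change each has made: C3-O8 has made 71% of its change in bond order, and C5-C2 has made 47% of its change in bond order. For the new bond, C5-O8 has made 37% of its change in bond order. Over the set, the three forming and breaking bonds have made 52% of their change in bond order on average.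

Where does the charge sit in this ring of four? The calculation puts 0.32 e on C5 and -0.53 e on O8, with 0.17 e on C3 and -0.34 e on C2.

Now you need energies, and before them the convention: barriers are counted from the reactant as the data set optimised it on its own; unless something else is named they are given in electronic energy, in the gas phase, at B3LYP-D3/TZVP. The RGD1 data set gives the energies, at B3LYP-D3/TZVP; ours, on the set's geometries, are the bond orders and charges, at B3LYP-D3(BJ)/def2-SVP; the set assigned the saddle point to this reaction with a trained classifier, and it reports no path followed from it at a DFT level. The data set lists this step in the opposite direction: the side told here as the reactant is the one that it lists as the product, and the barrier told here is counted from the data set's own energies of the saddle point and of that side.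

How high is the climb? The calculation gives a barrier of 58.8 kcal/mol in electronic energy at B3LYP-D3/TZVP in the gas phase (above the reactant as the data set optimised it on its own). For the balance between the two sides it gives a reaction energy of -14.6 kcal/mol in electronic energy at B3LYP-D3/TZVP in the gas phase (between the molecules of the two sides, each as the data set optimised it on its own). The way back has a 73.4 kcal/mol reverse barrier in electronic energy at B3LYP-D3/TZVP in the gas phase (above the product as the data set optimised it on its own).

That leaves the verdicts, item by item. On the barrier: the blind forecast of 38.0 kcal/mol for the barrier in electronic energy at B3LYP-D3/TZVP in the gas phase (above the reactant as the data set optimised it on its own) came out 20.8 kcal/mol too low. On the character of the saddle point: the blind forecast that the transition state would be central holds: this is a central transition state. On the breaking carbon-carbon bond: the blind forecast of 2.15 Å for C5-C2 at the transition state came out 0.26 Å too long. On the forming carbon-oxygen bond: the forecast of 1.95 Å for C5-O8 came out 0.02 Å too long, which counts as a hit.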